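As drawn, the reactant `C[C:5]1=[N:2]N[C:8](=O)[N:4](C)C1` is a six-membered ring. The imine carbon C5 bears a methyl group and is joined to the ring methylene on one side and to N2 on the other. N2 is bonded to a nitrogen that carries a hydrogen, and that nitrogen is bonded to the carbonyl carbon C8. N4 carries a methyl group and links C8 with the ring methylene. In the product `C[C@@:5]1([N:2]2N[C:8]2=O)C[N:4]1C` the large ring is gone. N4-C5 forms and closes a three-membered ring that contains the methylene carbon. C8-N2 forms and closes a second three-membered ring that contains the neighbouring nitrogen. N4-C8 breaks. The reacting atoms N2, C5, N4 and C8 make up a ring of four atoms at the transition state.

The forecaster reasoned that the lone pair of N2 would attack the carbonyl carbon and that this attack would push N4 out as a leaving group. It reasoned that the freed N4 would only afterwards act as a nucleophile toward C5. One would therefore expect the loss of the bond between N4 and the carbonyl carbon to come before the closure onto C5, and the forecaster pictured one transition state but two recognizable stages. The forecaster judged that the product with its two small rings should lie well above the reactant. It concluded that the transition state should therefore come late and that the barrier should be very high.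

Two conventions are needed to follow the path. For the bonds, the charges are IAO charges and the bond orders are of Wiberg's kind, in the IAO basis. For the energies, energies are given in electronic energy at B3LYP-D3(BJ)/def2-SVP in the gas phase, unless something else is named, and a barrier is counted from the minimum at the reactant end of the path.

The place to look at the reactant end is the four-membered arrangement of reacting atoms, with its two open contacts and its intact urea bond: at 1% of the stretch of the path in which the bonds change the electronic energy at B3LYP-D3(BJ)/def2-SVP in the gas phase is 55.9 kcal/mol above the minimum at the reactant end of the path, with N4-C5 at 1.97 Å (bond order 0.10), C8-N2 at 2.12 Å (0.02), N4-C8 at 1.42 Å (1.08).

What to look at next is the top of the profile. The calculation gives a 104.1 kcal/mol barrier in electronic energy above the minimum at the reactant end of the path at B3LYP-D3(BJ)/def2-SVP in the gas phase. On the same geometries it gives a 96.3 kcal/mol barrier in electronic energy above the minimum at the reactant end of the path at ωB97M-V/def2-TZVP//B3LYP-D3(BJ)/def2-SVP in the gas phase. On the height: the blind forecast of 65.0 kcal/mol for the barrier in electronic energy above the minimum at the reactant end of the path at B3LYP-D3(BJ)/def2-SVP in the gas phase came out 39.1 kcal/mol too low. As for the location of the saddle point, the transition state lies at 47% of the stretch of the path in which the bonds change. On its position: the blind forecast that the transition state would be late does not hold: judged by how far the bond changes have come, the transition state is central.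

Beyond the saddle point the same three distances are worth reading again, now toward the product end: at 77% of the stretch of the path in which the bonds change the electronic energy at B3LYP-D3(BJ)/def2-SVP in the gas phase is 97.2 kcal/mol above the minimum at the reactant end of the path, with N4-C5 at 1.46 Å (bond order 0.91), C8-N2 at 1.47 Å (0.84), N4-C8 at 1.98 Å (0.27).

There remains the question of how the bond changes are distributed over the path. For the two bonds at the carbonyl carbon the calculation is explicit: along the path C8-N2 and N4-C8 change together. On the sequence at N4: the blind forecast that N4-C8 would change before N4-C5 along the path stays open: the calculation does not settle it. On the shape of the path: the forecast that the path would run in two stages does not hold: the path runs in one stage.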